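The reaction as drawn is `N#Cc1ccc([C:6]#[N+:2][CH-:5][C:4](C#N)=[CH2:3])cc1>>N#Cc1ccc([C:6]2=[N:2][CH:5]=[C:4](C#N)[CH2:3]2)cc1`. The step drawn here, read from left to right, is a 1,5-electrocyclisation of a C-vinyl nitrile ylide.

C6 carries a phenyl ring, and that ring bears a cyano group para to C6. C6 holds no hydrogen and is joined to N2 by a triple bond. N2 carries the formal positive charge and has C5 as its other neighbour. C5 holds one hydrogen and the formal negative charge. Its neighbour C4 carries another cyano group and is joined by a double bond to C3, a methylene end with two hydrogens. The five atoms C6, N2, C5, C4 and C3 form an open chain in the reactant `[CH2:3]=[C:4](C#N)[CH-:5][N+:2]#[C:6]c1ccc(C#N)cc1`, and its two ends are C6 and C3.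

The new bond is C6-C3, between those two ends. It closes a five-membered ring with N2 as its one nitrogen atom. C4-C3 drops to a single bond, and C5-C4 rises to a double bond. C6-N2, drawn triple in the reactant, is drawn double in the product `N#C[C:4]1=[CH:5][N:2]=[C:6](c2ccc(C#N)cc2)[CH2:3]1`, and the two formal charges are gone from that neutral molecule. C3 is now the one saturated carbon of the ring, a methylene carbon between C4 and C6. C6 now has C3, N2 and the phenyl ring as its neighbours.

Electronic energies in the gas phase, barriers from the reactant at its lowest located minimum; both levels on geometries from B3LYP-D3(BJ)/def2-SVP. -4.0 kcal/mol: by so much this step's barrier moves from M06-2X/def2-TZVP, 12.7 kcal/mol, to ωB97M-V/def2-TZVP, 8.7 kcal/mol. In its class the 145 steps computed alike have a median move of -3.0 kcal/mol; eight of ten are found in the span from -3.4 kcal/mol to -2.6 kcal/mol: this step lies under the lower end of that span. For a next step of this class computed alike, add the class's median to its barrier at M06-2X/def2-TZVP and allow 0.4 kcal/mol either way for the barrier at ωB97M-V/def2-TZVP: among the steps counted the allowance covered eight of ten or more. By themselves this step's two barriers differ by 4.0 kcal/mol; with the median added the sum reads 9.7 kcal/mol and misses by 1.0 kcal/mol: outside the allowance. The 145 steps counted include this step.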